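`FC(F)(F)[C:2]#[N+:1][O-:5].CC[CH:4]=[S:6]`

Student: What changes in this ring closure when the hydrogen on C2 is replaced by a trifluoromethyl group?

Tutor: Which of the two new bonds actually feels that replacement at the transition state? Begin with the two reactions as drawn, the trifluoromethyl member `FC(F)(F)[C:2]#[N+:1][O-:5].CC[CH:4]=[S:6]>>CC[C@@H:4]1[O:5][N:1]=[C:2](C(F)(F)F)[S:6]1` and the hydrogen member `[CH:2]#[N+:1][O-:5].CC[CH:4]=[S:6]>>CC[C@@H:4]1[O:5][N:1]=[CH:2][S:6]1`. Read the labels with care. C2 bonds to S6 and O5 bonds to C4, so a ring of five atoms closes, N1-C2 drops from a triple to a double bond, and S6-C4 drops to a single bond. The partner is `CCC=S` in both reactions, and the one difference is the group on C2. That group stands directly on an atom that gains a bond. O5 lies two bonds away from C2, through N1.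

Several things are open now. Does the barrier move? Does the change reach the bond at C2, the bond at O5, or both? What happens to the charges on C2 and S6? Where does the step end?

The energy comes next. Barriers are counted from the separated molecules; unless something else is named they are given in electronic energy, in the gas phase, at ωB97M-V/def2-TZVP//B3LYP-D3(BJ)/def2-SVP. For this pair, from the hydrogen member to the trifluoromethyl member the barrier in electronic energy above the separated molecules at ωB97M-V/def2-TZVP//B3LYP-D3(BJ)/def2-SVP in the gas phase goes down by 1.2 kcal/mol, from 4.9 kcal/mol to 3.7 kcal/mol.

Now look inside each transition state, and here the charges are IAO charges and the bond orders are of Wiberg's kind, in the IAO basis, at B3LYP-D3(BJ)/def2-SVP. The transition state is early in both members. The group stands on C2, and the new bond at that atom is C2-S6. The optimised structure of the hydrogen member has 2.45 Å for C2-S6 and 2.39 Å for O5-C4 at the transition state of the hydrogen member, and that of the trifluoromethyl member has 2.43 Å for C2-S6 and 2.54 Å for O5-C4 at the transition state of the trifluoromethyl member. Setting the two members beside each other, the two members are about the same in the C2-S6 distance, the charge on O5 and the charge on C4, all at the transition state. The other new bond is O5-C4, and here O5-C4 at the transition state of the trifluoromethyl member, 2.54 Å, is longer than that bond at the transition state of the hydrogen member, 2.39 Å.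

Turn then to the two atoms of the new bond at C2. On the carbon, the charge on C2 at the transition state of the trifluoromethyl member, -0.05 e, is more positive than that at the transition state of the hydrogen member, -0.13 e. On the sulfur, the charge on S6 at the transition state of the hydrogen member, -0.05 e, is more negative than that at the transition state of the trifluoromethyl member, -0.01 e.

Where does each step end? In the calculation, the reaction energy in electronic energy between the separate, relaxed molecules of the two sides at ωB97M-V/def2-TZVP//B3LYP-D3(BJ)/def2-SVP in the gas phase for the trifluoromethyl member, -54.4 kcal/mol, is lower than that for the hydrogen member, -49.1 kcal/mol. A second pair of barriers can stand beside the first: the barrier in electronic energy above the separated molecules at B3LYP-D3(BJ)/def2-SVP in the gas phase for the trifluoromethyl member, -0.3 kcal/mol, is lower than that for the hydrogen member, 1.0 kcal/mol.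

Does the barrier go with the O5-C4 distance in this pair?

In this pair the lower barrier in electronic energy above the separated molecules at ωB97M-V/def2-TZVP//B3LYP-D3(BJ)/def2-SVP in the gas phase goes with the longer O5-C4 distance at the transition state.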